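Start with the groups. In `C/[N:6]=[N+:3](\C)[N-:5]C(=O)C(F)F` three nitrogens stand in a row. N6, at one end, carries a methyl group and a double bond to N3. N3, in the middle, carries the second methyl group and the formal plus charge. N5, at the other end, carries the formal minus charge and a difluoroacetyl group. In `CS[C:7]#[CH:9]` the triple bond runs between C7 and C9. C7 carries the methylthio group, and C9 carries one hydrogen. So the two ends of the nitrogen chain differ, and the two ends of the triple bond differ too.

The step as drawn pairs them in one way: `C/[N:6]=[N+:3](\C)[N-:5]C(=O)C(F)F.CS[C:7]#[CH:9]>>CS[C:7]1=[CH:9][N:6](C)[N:3](C)[N:5]1C(=O)C(F)F`. The step drawn here, read from left to right, is a 1,3-dipolar cycloaddition of an azimine to an alkyne. N6, the end with the methyl group, meets C9, the end with the hydrogen. N5, the end with the difluoroacetyl group, meets C7, the end with sulfur. Two bonds form, N6-C9 and N5-C7. N6-N3 drops to a single bond, and C9-C7 goes from triple to double as drawn. The product `CS[C:7]1=[CH:9][N:6](C)[N:3](C)[N:5]1C(=O)C(F)F` is a five-membered ring. Its ring atoms come from both partners: three nitrogens from the one, two carbons from the other. The sulfur stays outside the ring on C7, and the difluoroacetyl group stays on N5. Two things remain open: where the transition state lies, and how the two new bonds share the path.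

For what comes next, barriers are counted from the complex of the two partners; unless something else is named they are given in electronic energy, in the gas phase, at B3LYP-D3(BJ)/def2-SVP. Also, by bond order is meant the Wiberg bond order in the IAO basis. Watch the pairs N6 and C9, N5 and C7. At 3% of the stretch of the path in which the bonds change the electronic energy at B3LYP-D3(BJ)/def2-SVP in the gas phase is 7.3 kcal/mol above the complex of the two partners, with N6-C9 at 2.46 Å (bond order 0.08), N5-C7 at 2.84 Å (0.04).

Where does the transition state lie? The transition state lies at 36% of the stretch of the path in which the bonds change. The height of that saddle point comes out as a barrier of 13.2 kcal/mol in electronic energy above the complex of the two partners at B3LYP-D3(BJ)/def2-SVP in the gas phase. Beside it stands a barrier of 18.5 kcal/mol in electronic energy above the complex of the two partners at ωB97M-V/def2-TZVP//B3LYP-D3(BJ)/def2-SVP in the gas phase. And how far have the two forming bonds come at that point? The two forming bonds have made 28% of their change in bond order at the transition state, on average: by that measure (under 40% early, over 60% late) it is early; where it lies on the way, in per cent of the stretch, is another measure.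

Do N6-C9 and N5-C7 change together or one after the other? Along the path N5-C7 lags behind N6-C9. At what point of the path does each bond reach its midway mark? N6-C9 is half changed at 44% of the stretch of the path in which the bonds change, and N5-C7 is half changed at 69% of that stretch. In the calculation, along the path the bonds change in one stage.

Look again at N6 and C9, and at N5 and C7. At 97% of the stretch of the path in which the bonds change the electronic energy at B3LYP-D3(BJ)/def2-SVP in the gas phase is 26.6 kcal/mol below the complex of the two partners, with N6-C9 at 1.41 Å (bond order 1.09), N5-C7 at 1.65 Å (0.84). At 97% of that stretch the path is not yet at its end: the energy there lies 28.0 kcal/mol above the minimum at the product end of the path. The step has a -54.6 kcal/mol reaction energy in electronic energy between the minima at the two ends of the path at B3LYP-D3(BJ)/def2-SVP in the gas phase.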